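I begin with the groups that flank each moving bond. My first drawing is `[c:5]1([S:7]C)[n:10](-[c:3]2[cH:6]cc(Cl)c[c:1]2[Cl:4])[c:9]([CH2:2]CCCCO)nn1`, case A. Next to the axis of case A, C1 bears a chlorine, C6 bears a hydrogen, C5 bears a sulfur substituent and C9 bears a methylene carbon. The sulfur on C5 carries a methyl group. The methylene carbon on C9 starts a chain that ends in a hydroxyl group. My second drawing is `[n:17]1c(F)c(NC(CC)CC)n[c:11]([CH2:13]C)[c:14]1-[c:15]1[c:12]([Cl:19])cc(Cl)c[cH:18]1`, case B. Next to the axis of case B, C11 bears a methylene carbon, N17 is bare, C12 bears a chlorine and C18 bears a hydrogen. The methylene carbon on C11 carries a methyl group, which makes an ethyl group. Away from the axis, the pyrazine ring holds a fluorine on the carbon beside N17 and an amino group on the carbon after it. That amino nitrogen carries a carbon with a pair of ethyl groups.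

I compare the two axes now. Each axis ends at a phenyl ring of the same pattern, with its second chlorine opposite C3 in case A and opposite C15 in case B. The partner rings differ. In case A the partner is a triazole ring, and the axis leaves it from the nitrogen N10. In case B the partner is a pyrazine ring, and the axis leaves it from the carbon C14. In each the step is the passage of two linked aromatic rings through a common plane. I need numbers now. The neural network potential OrbMol v2 provided the energies and coordinates.

I take case A first and walk it through the turn. The angle between the two ring planes of case A goes from about 80° before the turn to 3° at the saddle point and to about 80° after the turn. At the saddle point C5 of case A faces C6 and C9 faces C1, and at the saddle point the torsion C5-N10-C3-C1 of case A comes to 180°. Now I look along each edge. On the edge where C5 of case A faces C6, the closest contact at the transition state is S7···H6 at 2.10 Å. At the saddle point, where C9 of case A meets C1, H2···Cl4 is down to 2.54 Å. Then I check the axis itself. The angle C5-N10-C3 of case A moves from 127° through 124° at the transition state to 128°. N10-C3 of case A reads 1.45 Å at the saddle, against 1.42 Å before the turn and 1.42 Å after the turn. Time for the energy. Energies are gas-phase electronic energy, counted from the first minimum. I write down a 29.4 kcal/mol barrier for case A. One starting conformer of each molecule was followed. The end minus the start of case A is 0.3 kcal/mol, too little to call one the lower.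

Now case B gets the same walk. The twist of one ring against the other of case B goes from about 80° before the turn to 2° in the transition structure and to about 70° after the turn. At the saddle point C11 of case B faces C18 and N17 faces C12, and at the transition state the torsion C11-C14-C15-C12 of case B comes to -178°. I scan its edges too. On the edge where C11 of case B faces C18, the closest contact at the saddle point is H13···H18 at 1.77 Å. On the edge where N17 of case B faces C12, the closest contact at the transition state is N17···Cl19 at 2.80 Å. The bond angle and bond length come next. The angle C14-C15-C18 of case B is 121° before the turn, 121° in the transition state and 120° after the turn. C14-C15 of case B reads 1.50 Å at the saddle, against 1.49 Å before the turn and 1.49 Å after the turn. My notes now gain a barrier of 13.2 kcal/mol for case B. End minus start of case B comes to 0.2 kcal/mol, and the two count as level.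

I take stock. Each molecule has one located saddle point here, and others may exist. I also recall what stands behind the energies. The potential imitates ωB97M-V in def2-TZVPD. Now I set the cases side by side. Case B passes over a barrier 16.2 kcal/mol lower than that of case A. I look back at the drawings, with a triazole ring in one and a pyrazine ring in the other. These are different molecules, so a gap in barrier need not come from the axis alone.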